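`c1c(cnc(NCCNc2n[cH:2][c:1]([c:3](-[c:9]3[c:5]([Cl:6])cc(Cl)c[cH:11]3)[n:10]2)-[n:4]2nnn[cH:7]2)c1)[N+](=O)[O-]`

Look first at C3-C9, the single bond that joins the pyrimidine ring to the dichlorophenyl ring. Here is the whole molecule: `c1c(cnc(NCCNc2n[cH:2][c:1]([c:3](-[c:9]3[c:5]([Cl:6])cc(Cl)c[cH:11]3)[n:10]2)-[n:4]2nnn[cH:7]2)c1)[N+](=O)[O-]`

No bond forms or breaks: this is the passage of two joined aromatic rings through a common plane. On the pyrimidine, C3 carries the dichlorophenyl ring, and its neighbour C1 carries a tetrazole ring through N4. The carbon between N10 and the other ring nitrogen holds an amine nitrogen, and from there a chain of two methylene groups runs to a second amine nitrogen and on to a nitropyridine ring. That whole arm rides along with the pyrimidine. On the phenyl ring, the second chlorine sits opposite C9, across the ring from the axis. The origin of structures and energies is a neural network potential named OrbMol v2. Of the four atoms beside the axis, C5 bears a chlorine, C11 bears a hydrogen, C1 bears an aryl ring and N10 is bare.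

The drawing leaves several things open. As the two rings pass through the plane, which atom meets which on each edge? How far does the twist travel from one form to the other? Which contact comes tightest on each edge, and does the angle at C3 open up to make room? Does the tetrazole ring hold still while the phenyl ring goes past? How high does the barrier lie, and do the two ends differ in energy?

Take the passage first. At the transition state C1 faces C11 and N10 faces C5. A second flat form, C1 beside C5, was left out.

Now follow the bond through the three points. At the transition state the twist about C3-C9 comes to 2°; it is about 50° in the form it leaves and about 65° in the form it reaches. The torsion angle C1-C3-C9-C5 is -175° at the transition state.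

Then look along the two edges. Where C1 passes C11, N4···H11 closes to 2.16 Å at the saddle point. On the edge where N10 faces C5, the closest contact at the transition state is N10···Cl6 at 2.82 Å.

The angle at C3 is the next thing to read. The angle C1-C3-C9 passes from 121° in the form it leaves to 127° in the transition state and to 122° in the form it reaches.

Then comes the neighbouring ring. A turn about C1-N4 comes with the motion.

Now for the energies. The measure is gas-phase electronic energy, from the first minimum, unless said otherwise. The turn has an 8.1 kcal/mol barrier in electronic energy. A single initial conformer stands behind the barrier. Alongside it stands a barrier of 9.2 kcal/mol in free energy at 298 K, Grimme's treatment of low modes. The potential was fitted to ωB97M-V with def2-TZVPD.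

Last, compare the two ends. The end minus the start is 0.7 kcal/mol in electronic energy, too little to call one the lower. In free energy at 298 K the end lies at 0.3 kcal/mol against the start.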